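Read off the drawing, the groups on and next to the reacting atoms are those of the ketone on the left of `c1cncc([C:7]([C:3]2=[C:8]([CH3:1])CCCC2)=[O:5])c1>>c1cncc(/[C:7](=[C:3]2\CCCC[C:8]2=[CH2:1])[OH:5])c1`. As drawn, from left to right, this step is a [1,5] sigmatropic shift of hydrogen from a methyl group, cis to the carbonyl group, to the oxygen of an enone or enal, giving a dienol. The reactant, `[CH3:1][C:8]1=[C:3]([C:7](=[O:5])c2cccnc2)CCCC1`, has its carbonyl carbon C7 doubly bonded to O5 and joined to two carbon substituents. One is a pyridine ring, with one ring carbon between the nitrogen and the carbon that bears C7. The other is C3, a member of a six-membered carbocycle in which C3 and C8 are the two alkene carbons and the remaining four ring atoms are methylene groups. C8 bears the methyl group C1, and H1 is one of the three hydrogens on C1. The chain from C1 to O5 runs through C8, C3 and C7. In the step, H1-C1 breaks and H1-O5 forms. C1-C8 rises to a double bond, C8-C3 drops to a single bond, C3-C7 rises to a double bond and C7-O5 drops to a single bond. The product, `[CH2:1]=[C:8]1CCCC/[C:3]1=[C:7](/[OH:5])c1cccnc1`, is new in two respects: C1 is now a methylene end doubly bonded to the ring at C8, and C7 now bears a hydroxyl group, made up of O5 and the former H1, and a double bond to C3. On geometries from B3LYP-D3(BJ)/def2-SVP throughout: electronic energies in the gas phase, with barriers from the reactant at its lowest located minimum. Between B3LYP-D3(BJ)/def2-SVP and B3LYP-D3(BJ)/def2-TZVP this step's barrier moves by +1.7 kcal/mol: from 30.4 kcal/mol to 32.1 kcal/mol. Among the 225 steps of its class computed alike the median move is +1.1 kcal/mol; between +0.7 kcal/mol and +1.7 kcal/mol lie eight of ten: this step lies at the upper edge of that span. For a next step computed alike, put the B3LYP-D3(BJ)/def2-TZVP barrier at the B3LYP-D3(BJ)/def2-SVP barrier plus the class's median, allowance 0.6 kcal/mol: the sum lay that near in eight of ten or more of the steps counted. With nothing added this step's barriers at B3LYP-D3(BJ)/def2-SVP and at B3LYP-D3(BJ)/def2-TZVP lie 1.7 kcal/mol apart; the sum comes to 31.5 kcal/mol with the median, 0.6 kcal/mol away: within the allowance. The 225 steps counted include this step.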